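Take the drawing: `CNC(=O)/[CH:9]=[CH:6]/[CH:5]=[CH:2]/COC[CH:1]=[CH2:7]>>CNC(=O)[C@@H:9]1[CH2:7][C@H:1]2COC[C@@H:2]2[CH:5]=[CH:6]1`. On the left, C9, C6, C5 and C2 make up the diene. C9 carries the methylamide group through its carbonyl carbon. C2, at the other end of the diene, carries a methylene, and that leads through an ether oxygen and a second methylene to C1. C1 and C7 are the alkene, with C7 as its terminal methylene.

The step drawn here, read from left to right, is an intramolecular Diels-Alder reaction. Two bonds form, C2-C1 and C9-C7. C5-C6 rises to a double bond, while C2-C5, C6-C9 and C1-C7 each drop to a single bond. The drawn product has a five-membered ring holding the oxygen, and this ring shares a bond with a new six-membered carbon ring.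

That much comes from the drawing alone. How high is the climb to the saddle point? How far does that figure move when the same structures are scored by other methods? And where does the step end up in energy?

The saddle point in the calculation has a trans ring fusion. Its carbonyl group on C9 is s-cis, with the oxygen on the same side of its bond to C9 as the double bond C6-C9.

Now for the energies, and a word on the bookkeeping: unless something else is named, barriers are counted from the reactant at its lowest located minimum and given in electronic energy, in the gas phase, at ωB97M-V/def2-TZVP//B3LYP-D3(BJ)/def2-SVP. The climb to this saddle point comes out as a barrier of 26.6 kcal/mol in electronic energy above the reactant at its lowest located minimum at ωB97M-V/def2-TZVP//B3LYP-D3(BJ)/def2-SVP in the gas phase.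

Next, keep the structures and change only the method. With the saddle point and the minima on both sides kept as optimised at B3LYP-D3(BJ)/def2-SVP, the barrier in electronic energy above the reactant at its lowest located minimum in the gas phase comes to 22.6 kcal/mol at B3LYP-D3(BJ)/def2-SVP, 24.3 kcal/mol at B3LYP-D3(BJ)/def2-TZVP, 20.3 kcal/mol at PBE0-D3(BJ)/def2-SVP, 26.8 kcal/mol at ωB97X-D/6-311+G(d,p) and 26.6 kcal/mol at ωB97M-V/def2-TZVP.

Each of these can also be read against the method that made the structures. On the first swap, going from B3LYP-D3(BJ)/def2-SVP to B3LYP-D3(BJ)/def2-TZVP//B3LYP-D3(BJ)/def2-SVP, in electronic energy in the gas phase, raises the barrier, counted from the reactant at its lowest located minimum, by 1.7 kcal/mol. For the second swap, going from B3LYP-D3(BJ)/def2-SVP to PBE0-D3(BJ)/def2-SVP//B3LYP-D3(BJ)/def2-SVP, in electronic energy in the gas phase, lowers the barrier, counted from the reactant at its lowest located minimum, by 2.3 kcal/mol. For the third, going from B3LYP-D3(BJ)/def2-SVP to ωB97X-D/6-311+G(d,p)//B3LYP-D3(BJ)/def2-SVP, in electronic energy in the gas phase, raises the barrier, counted from the reactant at its lowest located minimum, by 4.2 kcal/mol.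

That leaves the end of the path. The step has a reaction energy that comes to -34.2 kcal/mol in electronic energy between the minima at the two ends of the path at B3LYP-D3(BJ)/def2-SVP in the gas phase. It also has a reaction energy that comes to -38.3 kcal/mol in electronic energy between the minima at the two ends of the path at ωB97M-V/def2-TZVP//B3LYP-D3(BJ)/def2-SVP in the gas phase.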